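`[H]/[N:8]=[CH:1]/[C:4](=C)[CH:7](NC)[NH2:2]`

Which of N8-H2, N2-H2 and C4-C7 have to be made and which broken in `[H]/[N:8]=[CH:1]/[C:4](=C)[CH:7](NC)[NH2:2]>>C=[C:4]=[CH:1][NH2:8].[H]/[N:2]=[CH:7]/NC`? What changes in this step is this: a hydrogen-nitrogen bond forms, a carbon-carbon bond breaks, a hydrogen-nitrogen bond breaks, a carbon-carbon single bond becomes a double bond, a carbon-nitrogen single bond becomes a double bond and a carbon-nitrogen double bond becomes a single bond; the class of this step holds steps that start from one molecule, taken from a public data set and computed anew, that share one pattern of such changes with it. The sorting looks at the changing bonds and at which of them share an atom, at nothing beyond in the molecule; the members hold up to 10 non-hydrogen atoms.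

What is the starting molecule? It is an open chain with one imine nitrogen and two amine nitrogens. C1 carries one hydrogen and is double-bonded to N8, which carries one hydrogen of its own. C4 is bonded to C1 and C7 and carries a terminal methylene group through a double bond. C7 carries one hydrogen, the amino nitrogen N2 and a methylamino group. H2 is one of the two hydrogens on N2.

Which bonds change? N8-H2 forms and N2-H2 breaks, so H2 passes from N2 to N8. C4-C7 breaks, and the chain comes apart into two molecules. C7-N2 rises to a double bond, C1-C4 rises to a double bond, and C1-N8 drops to a single bond.

What do the reacting atoms form at the saddle point? N8, C1, C4, C7, N2 and H2 make up a ring of six atoms there.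

What comes out? One product is an allene: C4 now bears two double bonds, one to C1 and one to the methylene carbon, and C1 bears the amino nitrogen N8 with its two hydrogens. The other is a formamidine: C7 bears a double bond to N2 and a single bond to the methylamino group.

Electronic energies in the gas phase, barriers from the minimum at the reactant end of the path; both levels on geometries from B3LYP-D3(BJ)/def2-SVP.

This step's barrier is 35.8 kcal/mol at B3LYP-D3(BJ)/def2-SVP and 43.5 kcal/mol at ωB97M-V/def2-TZVP: it moves by +7.7 kcal/mol. The 46 steps of its class computed alike show +7.7 kcal/mol in the median for that change, eight of ten between +5.1 kcal/mol and +9.6 kcal/mol: this step lies inside that span. For a next step computed alike expect the barrier at ωB97M-V/def2-TZVP within 2.6 kcal/mol of its barrier at B3LYP-D3(BJ)/def2-SVP plus the class's median: it held in eight of ten or more of these steps. Taken as it is, this step's barrier at B3LYP-D3(BJ)/def2-SVP misses the one at ωB97M-V/def2-TZVP by 7.7 kcal/mol; adding the median gives 43.5 kcal/mol and leaves 0.0 kcal/mol: within the allowance. This step is one of the 46 steps counted.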